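What sits on and next to the reacting atoms as drawn? The step is `[CH2:8]=[CH2:2].[H]/N=C/[C:9](=O)[O:5]C>>[H]/N=C/[C:9](=O)[CH2:8][CH2:2][O:5]C`. One molecule is ethylene, whose carbons C2 and C8 each bear two hydrogens. The other is a methyl ester: its carbonyl carbon C9 bears the carbonyl oxygen, the ester oxygen O5 and an imine carbon, O5 bears the methyl group, and the imine carbon bears one hydrogen and a nitrogen that carries a hydrogen of its own. Neither molecule has a formal charge.

Sorted by what happens to the bonds, this step stands with steps that start from two molecules, from a public data set, recomputed alike, in which likewise a carbon-carbon bond forms, a carbon-oxygen bond forms, a carbon-oxygen bond breaks and a carbon-carbon double bond becomes a single bond. Of a structure only the changing bonds, and which of them have an atom in common, decide on membership; 10 non-hydrogen atoms is the largest member's size.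

Which bonds change, and between which atoms? C8-C9 forms and C2-O5 forms. C9-O5 breaks, and C2-C8 drops to a single bond. At the saddle point C2, C8, C9 and O5 make up a ring of four atoms.

What is new in the product? The product `[H]/N=C/[C:9](=O)[CH2:8][CH2:2][O:5]C` is a ketone: C9 now bears the methylene carbon C8, and the methylene carbon C2 bears the methoxy group through O5.

Both barriers are electronic energies in the gas phase, counted from the separated molecules, on geometries from B3LYP-D3(BJ)/def2-SVP. 57.0 kcal/mol at B3LYP/def2-SVP, 51.0 kcal/mol at B3LYP-D3(BJ)/def2-SVP: this step's barrier moves by -6.0 kcal/mol between the two. Of its class 179 steps are computed alike: for them that move has a median of -6.4 kcal/mol, and eight of ten lie between -8.1 kcal/mol and -5.2 kcal/mol: this step lies inside that span. To estimate the barrier at B3LYP-D3(BJ)/def2-SVP of a next step computed alike, take its barrier at B3LYP/def2-SVP, add the median of the class and keep 1.7 kcal/mol as allowance; eight of ten or more of the counted steps lay inside. If nothing is added, this step's barrier at B3LYP/def2-SVP is 6.0 kcal/mol off the one at B3LYP-D3(BJ)/def2-SVP; adding the median gives 50.6 kcal/mol and leaves 0.4 kcal/mol: within the allowance. This step is itself among the 179 steps counted.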